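Take the reaction as drawn: `C[Si:9](C)(C)[C@H:2]1[CH:8]=[CH:7][C:5](Cl)=[CH:4]1>>C[Si:9](C)(C)[C@@H:8]1[CH:2]=[CH:4][C:5](Cl)=[CH:7]1`. What sits on the reacting atoms? The ring has five carbons, C2, C8, C7, C5 and C4, and C2 is the one among them with four single bonds. It carries a hydrogen and, through Si9, a trimethylsilyl group. Its two ring neighbours are C8 and C4, and each of them bears a hydrogen. Where is the chlorine? It stands on C5, which is bonded to C4 and C7 and carries no hydrogen. C7 bears a hydrogen as well. The double bonds on the left are C8-C7 and C5-C4, so you are looking at a cyclopentadiene with the silyl group on its saturated carbon and the chlorine on a double bond.

Now read the right-hand side. Which atom holds the silicon there? It is C8, and C8 is now the saturated ring carbon, with its hydrogen still on it. So the trimethylsilyl group has passed from one ring carbon to its neighbour, and the chlorine has stayed on C5. Si9-C2 breaks and Si9-C8 forms in the same step. C8-C7 drops to a single bond and C5-C4 drops to a single bond; C2-C4 rises to a double bond and C7-C5 rises to a double bond.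

Walk round the ring on the right, starting at C8. You meet the saturated carbon with its silyl group, then C2 and C4 joined by a double bond, then C5 with its chlorine, double-bonded to C7, which closes the ring at C8. That is the sequence you met on the left, starting at C2. What differs? The stereo mark at the saturated carbon does: as drawn, the product is the mirror image of the reactant.

What does this shift of the silyl group cost?

Each number in a solvent rests on single points at the gas-phase geometries, in electronic energy at B3LYP-D3(BJ)/def2-SVP, and is set against the gas phase; the barrier is counted from the minimum at the reactant end of the path; up to 0.5 kcal/mol counts as about the same. In the calculation, the silyl shift carries a barrier of 14.9 kcal/mol in the gas phase. The conductor-like model lowers the barrier by 0.6 kcal/mol in acetonitrile and lowers it by 0.3 kcal/mol in toluene: the second counts as about the same as in the gas phase. SMD lowers the barrier by 0.8 kcal/mol in acetonitrile and lowers it by 0.4 kcal/mol in toluene: the second counts as about the same as in the gas phase. For each solvent the two continuum models, the conductor-like one and SMD, give barriers within 0.5 kcal/mol of each other. By charge is meant the IAO charge. The labelled atoms are Si9 and the ring carbons C2, C8, C7, C5 and C4: Si9-C2 breaks, Si9-C8 forms, C2-C4 rises to a double bond, C7-C5 rises to a double bond, C8-C7 drops to a single bond and C5-C4 drops to a single bond. The labelled atoms bear about as much charge, whatever its sign, at the transition state as at the reactant end of the path. In every 100 steps computed alike whose labelled atoms bear about as much charge, signs aside, at the transition state, acetonitrile in the conductor-like model lowers the barrier in 51, raises it in 16 and leaves it about the same in 33: this step belongs to the 51 with the lower barrier; in SMD acetonitrile lowers this step's barrier.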